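In the step `Brc1ccc([C:1]([CH:2]=[C:3]=[O:6])=[O:9])cc1.C[C:10]#[CH:4]>>C[c:10]1[c:3](=[O:6])[cH:2][c:1](-c2ccc(Br)cc2)[o:9][cH:4]1`, two new bonds have to be made, O9-C4 and C3-C10. As drawn, from left to right, this step is a [4+2] cycloaddition of an alpha-oxoketene with an alkyne to a 4H-pyran-4-one. Atom O9 is the carbonyl oxygen on C1, which also bears the bromophenyl group, and C3 is the ketene carbon that carries O6. On the alkyne, C4 bears a hydrogen and C10 bears the methyl group. Nothing has to be broken outright, and the remaining changes are changes of bond order. In the drawn product, C1-C2 rises to a double bond, while O9-C1 and C2-C3 each drop to a single bond. C4-C10 goes from a triple to a double bond. The product `Cc1coc(-c2ccc(Br)cc2)cc1=O` contains a six-membered ring with one oxygen atom in it.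

How high is the barrier on the way to that ring, and how far does its value differ from one level of theory to another? What reaction energy belongs to each level? The saddle point and the minima on both sides were optimised at B3LYP-D3(BJ)/def2-SVP, and every other level named here is a single point on those geometries. Barriers are counted from the separated molecules; unless something else is named they are given in electronic energy, in the gas phase, at B3LYP-D3(BJ)/def2-SVP. For `O=C=CC(=O)c1ccc(Br)cc1` meeting `C#CC`, the calculation gives a barrier in electronic energy above the separated molecules at B3LYP-D3(BJ)/def2-SVP in the gas phase that comes to 16.3 kcal/mol. The step as a whole comes with a -62.5 kcal/mol reaction energy in electronic energy between the separate, relaxed molecules of the two sides at B3LYP-D3(BJ)/def2-SVP in the gas phase.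

The first single point keeps the density functional of the geometry level and takes another basis set. It returns a barrier in electronic energy above the separated molecules at B3LYP-D3(BJ)/6-31G(d)//B3LYP-D3(BJ)/def2-SVP in the gas phase that comes to 14.6 kcal/mol. Beside that stands a -63.6 kcal/mol reaction energy in electronic energy between the separate, relaxed molecules of the two sides at B3LYP-D3(BJ)/6-31G(d)//B3LYP-D3(BJ)/def2-SVP in the gas phase. Going from B3LYP-D3(BJ)/def2-SVP to B3LYP-D3(BJ)/6-31G(d)//B3LYP-D3(BJ)/def2-SVP, in electronic energy in the gas phase, lowers the barrier, counted from the separated molecules, by 1.7 kcal/mol.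

A second basis set with that density functional comes next. This single point yields a barrier in electronic energy above the separated molecules at B3LYP-D3(BJ)/def2-TZVP//B3LYP-D3(BJ)/def2-SVP in the gas phase that comes to 20.1 kcal/mol. For the whole step there is a -54.6 kcal/mol reaction energy in electronic energy between the separate, relaxed molecules of the two sides at B3LYP-D3(BJ)/def2-TZVP//B3LYP-D3(BJ)/def2-SVP in the gas phase. Going from B3LYP-D3(BJ)/def2-SVP to B3LYP-D3(BJ)/def2-TZVP//B3LYP-D3(BJ)/def2-SVP, in electronic energy in the gas phase, raises the barrier, counted from the separated molecules, by 3.8 kcal/mol.

The third single point shares its basis set with the first one and has a different functional name. Its result is a barrier in electronic energy above the separated molecules at B3LYP/6-31G(d)//B3LYP-D3(BJ)/def2-SVP in the gas phase that comes to 20.5 kcal/mol. The two sides of the reaction are separated by a -57.6 kcal/mol reaction energy in electronic energy between the separate, relaxed molecules of the two sides at B3LYP/6-31G(d)//B3LYP-D3(BJ)/def2-SVP in the gas phase. Going from B3LYP-D3(BJ)/def2-SVP to B3LYP/6-31G(d)//B3LYP-D3(BJ)/def2-SVP, in electronic energy in the gas phase, raises the barrier, counted from the separated molecules, by 4.2 kcal/mol.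

Two further single points use other density functionals with the basis set of the second one. The first of these returns a barrier in electronic energy above the separated molecules at ωB97M-V/def2-TZVP//B3LYP-D3(BJ)/def2-SVP in the gas phase that comes to 24.5 kcal/mol. Its figure for the whole step is a -55.4 kcal/mol reaction energy in electronic energy between the separate, relaxed molecules of the two sides at ωB97M-V/def2-TZVP//B3LYP-D3(BJ)/def2-SVP in the gas phase. Going from B3LYP-D3(BJ)/def2-SVP to ωB97M-V/def2-TZVP//B3LYP-D3(BJ)/def2-SVP, in electronic energy in the gas phase, raises the barrier, counted from the separated molecules, by 8.2 kcal/mol. The remaining one returns a barrier in electronic energy above the separated molecules at ωB97X-D/def2-TZVP//B3LYP-D3(BJ)/def2-SVP in the gas phase that comes to 25.5 kcal/mol. Its figure for the whole step is a -56.1 kcal/mol reaction energy in electronic energy between the separate, relaxed molecules of the two sides at ωB97X-D/def2-TZVP//B3LYP-D3(BJ)/def2-SVP in the gas phase. Going from B3LYP-D3(BJ)/def2-SVP to ωB97X-D/def2-TZVP//B3LYP-D3(BJ)/def2-SVP, in electronic energy in the gas phase, raises the barrier, counted from the separated molecules, by 9.2 kcal/mol.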